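Which bonds have to be made and broken is read from the labelled atoms of the reaction: `CC[C:1](C)=[N+:2]=[N-:3].Cl[C:7]#[CH:6]>>CC[C@@:1]1(C)[N:2]=[N:3][C:7](Cl)=[CH:6]1`. The step drawn here, read from left to right, is a 1,3-dipolar cycloaddition of a diazo compound to an alkyne.

What are the two molecules? The diazo compound `CC[C:1](C)=[N+:2]=[N-:3]` has a chain of three atoms, C1, N2 and N3, joined by two double bonds. C1 carries a methyl group and an ethyl group and bears no hydrogen. N2 has a formal positive charge, and the terminal atom N3 has a formal negative charge. The alkyne `[CH:6]#[C:7]Cl` is chloroacetylene, with a triple bond between its two carbons: C7 bears the chlorine and C6 bears the hydrogen.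

Which bonds form? Two bonds form. C1-C6 forms between the carbon with the two alkyl groups and the hydrogen-bearing carbon of the alkyne. N3-C7 forms between the terminal nitrogen and the chlorine-bearing carbon.

Does anything break? No bond breaks, and no atom leaves: every atom of both molecules stands in the one product.

Which of the existing bonds change as drawn? C1-N2 drops to a single bond. C6-C7, a triple bond in the alkyne, is a double bond in the product. N2-N3 is drawn as a double bond on both sides of the arrow, and the two formal charges are absent from the product as drawn.

What is new in the product? In `CC[C@:1]1(C)[CH:6]=[C:7](Cl)[N:3]=[N:2]1` a ring of five atoms has closed, and C1 now bears four single bonds and is a stereocentre, drawn as one configuration.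

In this class two molecules meet at the saddle point; level, geometries and harmonic frequencies: B3LYP-D3(BJ)/def2-SVP, gas phase; both barriers count from the separated molecules. Vibrations keep half a quantum each even at absolute zero: the zero-point energy; its change on the way to the saddle point goes into the barrier. This reaction's barrier: 8.3 kcal/mol in electronic energy, 9.1 kcal/mol with zero-point energy; the correction is +0.8 kcal/mol. Four in five of 227 counted reactions of the class show a correction from +0.5 kcal/mol to +1.2 kcal/mol, median +0.8 kcal/mol. For a further reaction of the class: its electronic barrier plus 0.8 kcal/mol, margin 0.4 kcal/mol: enough in at least four of five counted reactions. 8.3 kcal/mol plus 0.8 kcal/mol makes 9.1 kcal/mol; computed: 9.1 kcal/mol; the gap, 0.0 kcal/mol, lies inside the margin.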